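`Clc1ccc([NH2+:3][BH3-:9])cc1.C1CC1[N:6]=[CH2:1]`

The bonds to make are H3-N6 and H9-C1, the bonds to break are H3-N3 and B9-H9, and we write them into the step as drawn: `Clc1ccc([NH2+:3][BH3-:9])cc1.C1CC1[N:6]=[CH2:1]>>Clc1ccc([NH:3][BH2:9])cc1.C1CC1[NH:6][CH3:1]`. As drawn, from left to right, this step is a transfer of two hydrogens from an amine borane to an imine.

Let us read the board. H3 leaves N3, the nitrogen that carries the chlorophenyl ring, and lands on N6, the nitrogen that carries the three-membered ring. H9 leaves B9 and lands on C1. C1-N6 drops to a single bond. On the left N3 carries a formal positive charge and B9 a formal negative one; on the right both are neutral.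

We work from one set of structures: the saddle point and the minima on both sides are optimised at B3LYP-D3(BJ)/def2-SVP, and every other level we bring in is a single point on those structures. Two questions stand open. How high is the saddle point at each level? And how far does each number stand from the one at the level of the geometry? We fix our terms: here the level is B3LYP-D3(BJ)/def2-SVP in the gas phase, energies are told in electronic energy and a barrier is measured from the separated molecules, save where something else is named.

The calculation gives us a barrier that comes to 2.1 kcal/mol in electronic energy above the separated molecules at B3LYP-D3(BJ)/def2-SVP in the gas phase as our starting number. The single points begin with a barrier that comes to 13.3 kcal/mol in electronic energy above the separated molecules at B3LYP/6-31G(d)//B3LYP-D3(BJ)/def2-SVP in the gas phase. Next in line stands a barrier that comes to 7.5 kcal/mol in electronic energy above the separated molecules at M06-2X/6-31G(d)//B3LYP-D3(BJ)/def2-SVP in the gas phase. Then comes a barrier that comes to 7.9 kcal/mol in electronic energy above the separated molecules at M06-2X/6-311+G(d,p)//B3LYP-D3(BJ)/def2-SVP in the gas phase. The remaining two are a barrier that comes to 8.6 kcal/mol in electronic energy above the separated molecules at ωB97X-D/def2-TZVP//B3LYP-D3(BJ)/def2-SVP in the gas phase and a barrier that comes to 10.2 kcal/mol in electronic energy above the separated molecules at ωB97M-V/def2-TZVP//B3LYP-D3(BJ)/def2-SVP in the gas phase.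

Now the reaction energies, in the same sequence of levels. Our starting number here is a -34.7 kcal/mol reaction energy in electronic energy between the separate, relaxed molecules of the two sides at B3LYP-D3(BJ)/def2-SVP in the gas phase. The single points supply a -34.1 kcal/mol reaction energy in electronic energy between the separate, relaxed molecules of the two sides at B3LYP/6-31G(d)//B3LYP-D3(BJ)/def2-SVP in the gas phase and a -35.0 kcal/mol reaction energy in electronic energy between the separate, relaxed molecules of the two sides at M06-2X/6-31G(d)//B3LYP-D3(BJ)/def2-SVP in the gas phase. Next stand a -35.7 kcal/mol reaction energy in electronic energy between the separate, relaxed molecules of the two sides at M06-2X/6-311+G(d,p)//B3LYP-D3(BJ)/def2-SVP in the gas phase and a -34.7 kcal/mol reaction energy in electronic energy between the separate, relaxed molecules of the two sides at ωB97X-D/def2-TZVP//B3LYP-D3(BJ)/def2-SVP in the gas phase. The sequence closes with a -33.5 kcal/mol reaction energy in electronic energy between the separate, relaxed molecules of the two sides at ωB97M-V/def2-TZVP//B3LYP-D3(BJ)/def2-SVP in the gas phase.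

Now we set each single point against the level of the geometry, barrier by barrier. We begin where we began before: from B3LYP-D3(BJ)/def2-SVP to B3LYP/6-31G(d)//B3LYP-D3(BJ)/def2-SVP the barrier, counted from the separated molecules, rises by 11.2 kcal/mol; both barriers are in electronic energy in the gas phase. Next, from B3LYP-D3(BJ)/def2-SVP to M06-2X/6-31G(d)//B3LYP-D3(BJ)/def2-SVP the barrier, counted from the separated molecules, rises by 5.4 kcal/mol; both barriers are in electronic energy in the gas phase. Then, from B3LYP-D3(BJ)/def2-SVP to M06-2X/6-311+G(d,p)//B3LYP-D3(BJ)/def2-SVP the barrier, counted from the separated molecules, rises by 5.8 kcal/mol; both barriers are in electronic energy in the gas phase. On the board after that, from B3LYP-D3(BJ)/def2-SVP to ωB97X-D/def2-TZVP//B3LYP-D3(BJ)/def2-SVP the barrier, counted from the separated molecules, rises by 6.5 kcal/mol; both barriers are in electronic energy in the gas phase. And to close the column, from B3LYP-D3(BJ)/def2-SVP to ωB97M-V/def2-TZVP//B3LYP-D3(BJ)/def2-SVP the barrier, counted from the separated molecules, rises by 8.1 kcal/mol; both barriers are in electronic energy in the gas phase.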